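What the forecaster could see was the reaction as drawn: `C([C@H](O)CO)[C@@H]1C[C@H]([C@H](NC(c2oc(c(-c3n(ncc3Cl)C)c2)Cl)=O)C[N:9]1CCC[CH2:1][Br:7])c1cc(c(cc1)Cl)Cl>>[CH2:1]1[N+:9]2(CCC1)[C@H](C[C@H](O)CO)C[C@H]([C@H](NC(=O)c1cc(-c3n(C)ncc3Cl)c(Cl)o1)C2)c1ccc(c(Cl)c1)Cl.[Br-:7]`. Any number from a calculation lay out of its sight. The change drawn is a ring closure in which an amine expels bromide from its own chain.

What do the structures show? The reactant holds a six-membered ring with one nitrogen. That nitrogen is N9, and it carries a chain of four carbons whose terminal carbon C1 bears Br7. N9-C1 forms and C1-Br7 breaks. The product has a new five-membered ring. N9 bears a positive charge there, and Br7 stands apart as bromide.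

How high should the barrier be? The forecaster reasoned that a neutral molecule giving a cation and an anion in the gas phase would pay a high price. It expected the ease of closing a five-membered ring to lower the barrier. It thought the electron-rich amine nitrogen would help too. The hydroxyl groups of the diol should also hold the departing bromide. Against this, the branched carbon beside the nitrogen should cost something, and the tether should bar a perfectly straight attack. The forecaster concluded that these would balance at one figure for the barrier.

What should the transition state look like? The forecaster pictured it as late, with much of the charge transfer complete. It expected C1-Br7 to be strongly stretched beyond its normal length, and it expected N9-C1 to be only moderately longer than a finished ammonium bond.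

Now the energies. Gas-phase free energy (298 K and 1 atm, Grimme's treatment of low modes) is meant, counted from the minimum at the start of the path. The origin of both geometries and energies is a neural network potential named OrbMol v2. This step carries a barrier of 21.5 kcal/mol. The blind forecast of 24.0 kcal/mol for the barrier was 2.5 kcal/mol too high. The step as a whole comes with a reaction energy that comes to -9.1 kcal/mol from start to end of the path, the products lying together as an ion pair. The path started from one initial conformer.

Next, the bonds themselves. The Wiberg bond orders were computed with GFN2-xTB. The computation yields N9-C1 with a bond order of 0.26 at the saddle point, beside C1-Br7 with a bond order of 0.60. These bond orders put the transition state earlier than the forecaster pictured it.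

What about the lengths? For the bond to bromine, the optimised structures have C1-Br7 of length 1.95 Å at the reactant end of the path and C1-Br7 measuring 2.44 Å in the transition state. The forecast of 2.60 Å for C1-Br7 came out 0.16 Å too long.

The bond to nitrogen remains. Here the computed geometries give N9-C1 at 1.52 Å at the path's end and N9-C1 measuring 2.17 Å in the transition state. The forecast of 2.05 Å for N9-C1 came out 0.12 Å too short. The potential was trained to match ωB97M-V with def2-TZVPD.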